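`C[C:7](O)=[O:9].N[N:3]=[C:2]=O`

Four atoms carry all the change: C7 and O9 of the acid's carbonyl group, C2 and N3 of the other molecule, and at the saddle point these reacting atoms form a ring of four. The starting materials are `C[C:7](O)=[O:9]` and `N[N:3]=[C:2]=O`; the product is `C[C:7]1(O)[O:9][C:2](=O)[N:3]1N`. Reading the drawings, C7-N3 forms and O9-C2 forms. Meanwhile C7-O9 drops to a single bond, and N3-C2 drops to a single bond. The methyl and hydroxyl groups stay on C7, the amino group stays on N3, and C2 keeps its outer oxygen.

What has to be known before any height is quoted? A number means nothing until its convention is fixed. For this text, what follows is electronic energy at B3LYP-D3(BJ)/def2-SVP in the gas phase wherever nothing else is named, with each barrier counted from the separated molecules. The saddle point and the minima on both sides were optimised at that level, and every other level named below is a single point on those geometries.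

How high is the climb at the geometry's own level? The calculation gives a barrier in electronic energy above the separated molecules at B3LYP-D3(BJ)/def2-SVP in the gas phase that comes to 21.9 kcal/mol.

What remains when the dispersion term is left out? The calculation then gives a barrier in electronic energy above the separated molecules at B3LYP/def2-SVP//B3LYP-D3(BJ)/def2-SVP in the gas phase that comes to 26.4 kcal/mol. As for the term itself, at B3LYP-D3(BJ)/def2-SVP, in electronic energy, the D3(BJ) dispersion term lowers the barrier, counted from the separated molecules, by 4.5 kcal/mol.

Which value comes from the remaining level on the same structures? Here the calculation gives a barrier in electronic energy above the separated molecules at ωB97M-V/def2-TZVP//B3LYP-D3(BJ)/def2-SVP in the gas phase that comes to 23.1 kcal/mol. How does that stand against the starting value? By the calculation, set against B3LYP-D3(BJ)/def2-SVP, ωB97M-V/def2-TZVP//B3LYP-D3(BJ)/def2-SVP raises the barrier, counted from the separated molecules, by 1.2 kcal/mol, both in electronic energy in the gas phase.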